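Which bonds have to be made and broken in `CC(=O)OC[N+:5](=[CH2:7])[CH-:6]/[CH:2]=[CH:1]/C>>CC(=O)OC[N:5]1[CH2:7][C@@H:1](C)[CH:2]=[CH:6]1`? C7-C1 forms, and it is the one new bond; none is drawn as breaking. The rest is a shift of drawn bonds. C6-C2 rises to a double bond. N5-C7 drops to a single bond. C2-C1 drops to a single bond. The reactant is drawn with a positive nitrogen and a negative carbon beside it, while the drawn product is neutral and holds a five-membered ring with one nitrogen in it.

The step drawn here, read from left to right, is a 1,5-electrocyclisation of a C-vinyl azomethine ylide.

What sits on the reacting atoms? C7 is a methylene end. C1 carries a methyl group and one hydrogen. C6 and C2 carry one hydrogen each, and N5 carries the acetoxymethyl group.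

The open questions come from these structures. How close are C7 and C1 at the saddle point, and how much of the drawn shift of bonds has happened there? Does charge pass between these two carbons as they meet? How high is the climb, and where does the step end?

The optimised structure has a C7-C1 distance of 2.51 Å at the transition state, beside a C7-C1 distance of 1.55 Å at the product end of the path. To measure how far each bond has moved, one convention is needed: charges are IAO charges and bond orders are Wiberg bond orders in the IAO basis, at B3LYP-D3(BJ)/def2-SVP. C7-C1 stands at 30% of its change in bond order at the transition state, with a bond order of 0.43 for C7-C1. For the three drawn shifts, the same structure shows a bond order of 1.49 for C6-C2, a bond order of 1.25 for N5-C7 and a bond order of 1.43 for C2-C1.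

Now the two carbons that meet. The calculation puts -0.34 e on C7 at the reactant end of the path and -0.30 e on C7 at the transition state. Beside these stand -0.17 e on C1 at the reactant end of the path and -0.16 e on C1 at the transition state.

Where does the saddle point lie between reactant and product? This is an early transition state, and the path has a single stage.

Energies come next, and unless something else is named, an energy here is an enthalpy at PBE0-D3(BJ)/def2-TZVP on geometries from B3LYP-D3(BJ)/def2-SVP in the gas phase and a barrier is counted from the minimum at the reactant end of the path. How high is the climb to this saddle point? The calculation gives a barrier of 8.0 kcal/mol at PBE0-D3(BJ)/def2-TZVP//B3LYP-D3(BJ)/def2-SVP in the gas phase, in enthalpy, above the minimum at the reactant end of the path. For the closed ring, the computed result is a reaction energy of -44.2 kcal/mol at PBE0-D3(BJ)/def2-TZVP//B3LYP-D3(BJ)/def2-SVP in the gas phase, in enthalpy, between the minima at the two ends of the path.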